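The groups at the reacting atoms can be read straight off the drawing: `CC(=O)[N-:8]/[N+:6](C)=[N:7]/C.CO/[CH:1]=[CH:3]/C>>CO[C@H:1]1[N:7](C)[N:6](C)[N:8](C(C)=O)[C@@H:3]1C`. As drawn, from left to right, this step is a 1,3-dipolar cycloaddition of an azimine to an alkene. In the chain of three nitrogens, N8 at one end carries the acetyl group and the negative charge. N6 in the middle carries a methyl group and the positive charge. N7 at the other end carries a methyl group and is joined to N6 by a double bond. In the other molecule, a double bond joins C1 and C3. C1 carries the methoxy group and a hydrogen, and C3 carries a methyl group and a hydrogen. Two bonds form: N7-C1, between a methyl-bearing nitrogen and the methoxy-bearing carbon, and N8-C3, between the acetyl-bearing nitrogen and the methyl-bearing carbon. N7-N6 drops to a single bond, and C1-C3 drops to a single bond. The product, `CO[C@@H]1[C@@H](C)N(C(C)=O)N(C)N1C`, has a new five-membered ring of two carbons and three nitrogens in a row, and it is drawn with no formal charges.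

Both barriers count from the separated molecules, at B3LYP-D3(BJ)/def2-SVP in the gas phase, with geometries and harmonic frequencies of that level; in this class two molecules meet at the saddle point. The energy that vibrations keep at absolute zero, the zero-point energy, differs between starting point and saddle point: that difference is added to the electronic barrier. A correction of +1.5 kcal/mol leads from this step's barrier of 9.1 kcal/mol in electronic energy to 10.6 kcal/mol with zero-point energy. 198 steps of the class are counted: their median correction is +1.6 kcal/mol, and four of five run from +1.2 kcal/mol to +2.0 kcal/mol; this step's correction lies inside that range. An estimate for a further step of the class: its electronic barrier and 1.6 kcal/mol on top, give or take 0.4 kcal/mol; at least four counted steps in five bear that out. 9.1 kcal/mol plus 1.6 kcal/mol makes 10.7 kcal/mol; computed: 10.6 kcal/mol; the gap, 0.1 kcal/mol, lies inside the margin. The path computed for this step runs through the exo saddle point, though the endo one is lower in energy. Endo and exo go by the alkene's methyl group here, and not by its ether group. This step's electronic barrier is better taken from ωB97M-V/def2-TZVP, which on the same geometries gives 16.6 kcal/mol.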